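Shown `c1c(cccc1)CCOC(/[CH:3]=[CH:7]/c1ccc(Cl)cc1)=O.[CH:8]1=[CH:2]C[CH:5]=[CH:9]1.C1CC(NC(=S)Nc2cc(cc(c2)C(F)(F)F)C(F)(F)F)CCC1>>c1c(cccc1)CCOC(=O)[C@H:3]1[C@@H:7]([C@H:2]2C[C@@H:5]1[CH:9]=[CH:8]2)c1ccc(Cl)cc1.c1(cc(C(F)(F)F)cc(NC(=S)NC2CCCCC2)c1)C(F)(F)F`, the forecaster reasoned that the aryl cyclohexyl thiourea should emerge unchanged. The forecaster expected its two nitrogen-hydrogen groups to bind the ester carbonyl oxygen and to draw electron density from the alkene. The forecaster thought the two trifluoromethyl groups on its aryl ring would make those groups more acidic. The forecaster judged the substrate a poor dienophile on its own. The forecaster reasoned that its alkene carried two substituents, and that conjugation with the aryl ring would be partly given up as C7 pyramidalised. Activation of this kind was expected to be much milder than that from a strong Lewis acid, and it should reduce the barrier only modestly. The forecaster also pictured the reference point as a gas-phase minimum in which the cyclopentadiene, the substrate and the thiourea would stabilise one another. Part of that stabilisation might be lost at the saddle point, so the forecaster expected the barrier to stay only somewhat below that of the uncatalysed reaction.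

For the geometry, the forecaster reasoned that the ester would polarise the alkene and make C7 the electrophilic end. Charge should build up on C3 and in the bound carbonyl group. The cyclopentadiene should therefore attack C7 first, which should make C7-C2 the shorter forming bond. The aryl group at C7 was expected to oppose this through its own conjugation, and it might also stabilise developing charge there. The forecaster concluded that the gap between the two forming bonds would stay moderate.

As drawn, the step is a Diels-Alder reaction of an unsaturated carbonyl compound with a thiourea beside it. The neural network potential OrbMol v2 gave both energies and geometries. The potential was fitted to ωB97M-V with def2-TZVPD. Energies and geometries both include a correction from a small network trained on related steps at the potential's target DFT level. Gas-phase electronic energy is meant, counted from the reactant-side minimum; at the reactant end the molecules lie together as a single complex. For the height of this step the calculation shows a 16.4 kcal/mol barrier. The blind guess of 20.0 kcal/mol for the barrier ended up 3.6 kcal/mol too high. The whole step comes with a -22.4 kcal/mol reaction energy, between the two end minima, the products lying together as one complex. The start is one located arrangement of the partners, in one conformer, which need not be the lowest.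

Next come the bonds themselves. GFN2-xTB provided the Wiberg bond orders. As drawn, C7-C2 and C3-C5 form; C3-C7, C2-C8 and C9-C5 drop to single bonds, and C8-C9 rises to a double bond. The optimised product has C7-C2 of length 1.57 Å at the path's end and a C3-C5 distance of 1.58 Å at the end of the path. Turning to the saddle point, the structure shows a C7-C2 bond order of 0.34 at the saddle point and a C3-C5 bond order of 0.28. The alkene carbons of the substrate show a C3-C7 bond order of 1.42. The carbons of the cyclopentadiene carry a C2-C8 bond order of 1.44, a C8-C9 bond order of 1.40 and a C9-C5 bond order of 1.47.

The distances at this saddle point complete the account. Here the calculation finds C7-C2 of length 2.16 Å at the transition state. The guess of 2.10 Å for C7-C2 was 0.06 Å too short. C3-C5 at the transition state, 2.26 Å, is longer than C7-C2, 2.16 Å. The blind forecast of 2.40 Å for C3-C5 in the transition structure proved 0.14 Å too long. A hydrogen bond that is not drawn joins a hydrogen on nitrogen of the aryl cyclohexyl thiourea to a carbonyl oxygen at all three points. The carbonyl group on the alkene lies away from the diene (exo), and the other approach is not told here.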